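A: Three bonds are at stake in `c1coc([C:2]2([N+:7](=[O:1])[O-:5])CCC[CH2:6]2)c1>>[O:1]=[N:7][OH:5].c1coc([C:2]2=[CH:6]CCC2)c1`: H6-O5 forms, while H6-C6 and C2-N7 break.

As drawn, from left to right, this step is a five-centre loss of nitrous acid from a nitroalkane.

B: What sits on the reacting atoms?

A: The reactant holds a five-membered carbon ring and a furan ring. C2 bears the furan ring and the nitro group; C6 is its ring neighbour and carries H6. O5 is the nitro oxygen drawn with the negative charge, and N7 is the nitrogen drawn with the positive one. On the product side, C6-C2 rises to a double bond, and O5 carries the former H6 in the nitrous acid.

B: So H6 passes from C6 to O5, and N7 leaves C2. How do we gauge each bond on the way?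

A: By length and by order; by bond order is meant the Wiberg bond order in the IAO basis, by charge the IAO charge, at B3LYP-D3(BJ)/def2-SVP.

B: Does one of these changes run ahead of the others, and where between reactant and product does the saddle point lie?

A: Take the lengths. For the bonds that break, the structure holds C2-N7 measuring 1.57 Å at the reactant end of the path and H6-C6 measuring 1.10 Å. The saddle point shows H6-O5 at 1.33 Å and H6-C6 at 1.30 Å and C2-N7 at 2.46 Å at the transition state. In the calculation, C2-N7 has covered 84% of the way to its product bond order; H6-O5 has covered 45% of the way to its product bond order, and H6-C6 has covered 51% of the way to its product bond order.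

B: And the sequence?

A: Along the path H6-O5 lags behind C2-N7, and along the path H6-C6 lags behind C2-N7. Along the path H6-C6 and H6-O5 change together. Along the path the bonds change in one stage. The transition state is late.

B: How much of each breaking bond remains there?

A: The bond order of H6-C6 at the transition state, 0.48, is larger than that of C2-N7, 0.12.

B: Which atoms shift in charge on the way up?

A: N7 has a charge of 0.54 e on N7 at the reactant end of the path and a charge of 0.24 e on N7 at the transition state. H6 has a charge of 0.15 e on H6 at the reactant end of the path and a charge of 0.27 e on H6 at the transition state.

B: How high is the climb, and where does the step end?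

A: Here the level is ωB97M-V/def2-TZVP//B3LYP-D3(BJ)/def2-SVP in the gas phase, energies are told in free energy (low modes after Grimme, 1 atm) and a barrier is measured from the minimum at the reactant end of the path, save where something else is named. The calculation gives a barrier of 33.4 kcal/mol above the minimum at the reactant end of the path, in free energy (low modes after Grimme, 1 atm) at ωB97M-V/def2-TZVP//B3LYP-D3(BJ)/def2-SVP in the gas phase. The step closes with a reaction energy of 3.5 kcal/mol between the minima at the two ends of the path, in free energy (low modes after Grimme, 1 atm) at ωB97M-V/def2-TZVP//B3LYP-D3(BJ)/def2-SVP in the gas phase.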